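A: The step as drawn is `N#C/[CH:3]=[CH:8]/[CH2:1][B:4](Cl)Cl>>N#C[C@H:3]([CH:8]=[CH2:1])[B:4](Cl)Cl`.

B: What was the forecaster's first thought on seeing it?

A: The forecaster thought of B4 leaving C1 and gliding across the allyl frame to settle on C3. It pictured the empty orbital on boron reaching into the double bond, with both boron-carbon bonds partial at the transition state.

B: What is the formal name for that?

A: The step drawn here, read from left to right, is a 1,3-borotropic shift of an allylboron compound.

B: What can be read off the drawing around those atoms?

A: B4 carries two chlorines, and C3 carries the cyano group. On the left, C3 is doubly bonded to C8, and C1 is singly bonded to B4. On the right, B4 is bonded to C3, and C8 is doubly bonded to C1. The cyano group stands next to the double bond on the left and beside a saturated carbon on the right.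

B: What did the forecaster make of the two chlorines?

A: The forecaster reasoned that they would leave boron quite electrophilic, so that it should engage the double bond readily.

B: And the cyano group? It sits at one end of the allyl frame.

A: The forecaster pictured the carbon frame with partial allyl-anion character at the transition state. The cyano group at that terminus should stabilise the negative charge, and that should lower the barrier.

B: Was anything thought to pull the other way?

A: The forecaster argued that the product would give up the conjugation between the alkene and the cyano group, and it expected the step to be somewhat uphill in enthalpy.

B: What would that do to the geometry?

A: A mildly uphill step should push the transition state a little toward the product side. The forecaster concluded that B4-C3 would be somewhat shorter than B4-C1, and it expected both bonds to stay long and partial. The whole arrangement should still be central.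

B: Did all of that end in figures?

A: The forecaster guessed a value for the barrier and a distance for each of the two boron-carbon bonds, and it expected a central transition state.

B: Then let us turn to the calculation. How high is the climb from the reactant?

A: Barriers are counted from the reactant at its lowest located minimum; unless something else is named they are given in enthalpy, in the gas phase, at ωB97M-V/def2-TZVP//B3LYP-D3(BJ)/def2-SVP. For this step the calculation gives a barrier of 25.4 kcal/mol in enthalpy above the reactant at its lowest located minimum at ωB97M-V/def2-TZVP//B3LYP-D3(BJ)/def2-SVP in the gas phase. The blind forecast of 14.0 kcal/mol for the barrier in enthalpy above the reactant at its lowest located minimum at ωB97M-V/def2-TZVP//B3LYP-D3(BJ)/def2-SVP in the gas phase lies 11.4 kcal/mol under the calculated value.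

B: What about the forming bond? How long is it at the saddle of the path, and how long in the product?

A: The optimised structures have B4-C3 at 1.59 Å at the product end of the path and B4-C3 at 1.83 Å at the transition state. The forecast of 2.15 Å for B4-C3 is 0.32 Å longer than the calculated value.

B: And the bond that breaks?

A: For that one the optimised structures have B4-C1 at 1.58 Å at the reactant end of the path and B4-C1 at 1.84 Å at the transition state. The forecast of 2.25 Å for B4-C1 is 0.41 Å longer than the calculated value.

B: Distances are one measure. What is the other?

A: By bond order is meant the Wiberg bond order in the IAO basis, by charge the IAO charge, at B3LYP-D3(BJ)/def2-SVP. The two boron-carbon bonds stand at a B4-C3 bond order of 0.55 at the transition state and a B4-C1 bond order of 0.55.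

B: And the carbon frame between them?

A: The calculation assigns it a C1-C8 bond order of 1.32 and a C8-C3 bond order of 1.19.

B: How far has each boron-carbon bond travelled from its starting value?

A: B4-C3 has covered 60% of the way to its product bond order, and B4-C1 has covered 46% of the way to its product bond order. The two forming and breaking bonds have made 53% of their change in bond order on average. Across the two bonds the calculation has a synchronicity of 0.87 at the transition state.

B: What does the path look like as a whole, and where does the transition state lie on it?

A: The path runs in one stage. The blind forecast that the transition state would be central holds: this is a central transition state.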